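How long is the breaking bond at the top of this climb, and how high is that top?

The step as drawn is `C[C@@H:4]1[CH:7]=[C:9](c2ccoc2)[O:8]1>>C/[CH:4]=[CH:7]/[C:9](c1ccoc1)=[O:8]`.

As drawn, from left to right, this step is a four-electron ring opening of a 2H-oxete.

What do the structures say? The reactant holds a four-membered ring. Its members are C4, C7, C9 and O8. C4 carries a methyl group and a hydrogen, C7 carries a hydrogen, and C9 carries a furan ring. The product is open-chain: the furan ring stands on a carbonyl carbon, and the methyl group stands at the far end of a carbon-carbon double bond.

Which bonds have to change? No bond forms. O8-C4 breaks. O8-C9 rises to a double bond, C7-C4 rises to a double bond, and C9-C7 drops to a single bond. By the drawn structures, all four bonds of the ring are involved.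

That leaves open questions. How long does the breaking bond become at the saddle point? Have the other three bonds moved with it? Where on the path does the structure stand?

Take the length of the breaking bond. The path begins with an O8-C4 distance of 1.48 Å at the reactant end of the path and reaches an O8-C4 distance of 1.96 Å at the transition state. The optimised structure there carries a single imaginary frequency of 610i cm-1, and the path has a single stage.

How far has each bond come at that point? The bond orders are of Wiberg's kind, in the IAO basis and the charges are IAO charges, at B3LYP-D3(BJ)/def2-SVP. In the calculation, O8-C4 has made 45% of its change in bond order at the transition state, with O8-C4 with a bond order of 0.52. The remaining three bonds of the ring appear as O8-C9 with a bond order of 1.31, C7-C4 with a bond order of 1.24 and C9-C7 with a bond order of 1.46.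

Where does this structure lie between reactant and product? The saddle point is central.

How do the two ends of the breaking bond stand in charge? The oxygen end carries -0.39 e on O8 at the reactant end of the path and -0.46 e on O8 at the transition state. The carbon end carries 0.13 e on C4 at the reactant end of the path and 0.11 e on C4 at the transition state.

Now the energy of the structure, the second half of the opening question. Barriers are counted from the reactant at its lowest located minimum; unless something else is named they are given in electronic energy, in the gas phase, at ωB97M-V/def2-TZVP//B3LYP-D3(BJ)/def2-SVP. Reaching the saddle point costs a 25.2 kcal/mol barrier in electronic energy above the reactant at its lowest located minimum at ωB97M-V/def2-TZVP//B3LYP-D3(BJ)/def2-SVP in the gas phase.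

And where does the step end, once the open-chain ketone has relaxed? The calculation closes the step with a reaction energy in electronic energy between the separate, relaxed molecules of the two sides at ωB97M-V/def2-TZVP//B3LYP-D3(BJ)/def2-SVP in the gas phase that comes to -24.7 kcal/mol.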